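What does swapping the ethyl group on the ring double bond for a trifluoromethyl group do to this cycloaddition?

Let us begin with what the drawing shows. The trifluoromethyl member is `[CH:3]#[N+:2][CH2-:9].FC(F)(F)[C:6]1=[CH:5]CCCC1>>FC(F)(F)[C@:6]12CCCC[C@H:5]1[CH2:9][N:2]=[CH:3]2`. The ethyl member keeps the same partner, `[CH:3]#[N+:2][CH2-:9]`, and carries its ethyl group on the same ring carbon, in `CC[C:6]1=[CH:5]CCCC1`. The group under change stands on C6, one end of the ring double bond. C6 gains a bond in the reaction: C3-C6 forms. The other end of that double bond, C5, bears a hydrogen, and there C9-C5 forms. C6-C5 drops to a single bond, and N2-C3 drops from a triple to a double bond. The change therefore sits directly on a reacting atom. Two bonds form, and the product, `FC(F)(F)[C@@]12C=NC[C@@H]1CCCC2`, has a five-membered ring containing nitrogen fused to the six-membered ring.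

The forecaster reasoned that the partner would react through its filled orbital, and that the empty orbital of the alkene would be the one that mattered. It expected a trifluoromethyl group to pull electron density out of the double bond and to lower that empty orbital. A mild donor such as an ethyl group should raise the alkene orbitals and should make the double bond a poorer acceptor. The forecaster concluded that the trifluoromethyl member would have the lower barrier, and it guessed the size of the gap as well.

The setting, unless another is named: electronic energy, ωB97M-V/def2-TZVP//B3LYP-D3(BJ)/def2-SVP, the gas phase, with a barrier measured from the separated molecules. On the direction of the effect, the blind forecast that the trifluoromethyl member would have the lower barrier holds: the barrier in electronic energy above the separated molecules at ωB97M-V/def2-TZVP//B3LYP-D3(BJ)/def2-SVP in the gas phase for the trifluoromethyl member, 8.6 kcal/mol, is lower than that for the ethyl member, 14.0 kcal/mol. The blind forecast of 4.0 kcal/mol for the gap by which the trifluoromethyl member would lie below the other, both barriers taken in electronic energy above the separated molecules at ωB97M-V/def2-TZVP//B3LYP-D3(BJ)/def2-SVP in the gas phase, came out 1.4 kcal/mol too small, which counts as a hit. Read from one member to the other, the barrier in electronic energy above the separated molecules at ωB97M-V/def2-TZVP//B3LYP-D3(BJ)/def2-SVP in the gas phase of the ethyl member lies 5.4 kcal/mol above that of the trifluoromethyl member.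

Now go to the transition states and take the two forming bonds one at a time. One definition is needed here: by bond order is meant the Wiberg bond order in the IAO basis, at B3LYP-D3(BJ)/def2-SVP. The changed group stands on C6, and C3-C6 is the bond that forms at that carbon. Its companion is C9-C5, at the carbon that bears a hydrogen. At the transition state of the trifluoromethyl member, C9-C5 and C3-C6 are about equally far along. Turning to the other member, at the transition state of the ethyl member, C9-C5 and C3-C6 are about equally far along. The next question is where the saddle point sits on the path, and the transition state is early in both members. Across the pair, the two members are about the same in the mean share of their change in bond order that the two forming bonds have made, the share of its change in bond order that C3-C6 has made, the share of its change in bond order that C9-C5 has made and the synchronicity, all at the transition state.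

The step closes at the product with its new ring, and the reaction energy in electronic energy between the separate, relaxed molecules of the two sides at ωB97M-V/def2-TZVP//B3LYP-D3(BJ)/def2-SVP in the gas phase for the trifluoromethyl member, -73.8 kcal/mol, is lower than that for the ethyl member, -72.2 kcal/mol. A second pair of barriers stands beside the first for you to weigh: the barrier in electronic energy above the separated molecules at B3LYP-D3(BJ)/def2-SVP in the gas phase for the trifluoromethyl member, 5.6 kcal/mol, is lower than that for the ethyl member, 11.0 kcal/mol.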